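`CC(=O)[C:7]#[N+:8][O-:3].COB(OC)[C:5]#[CH:1]`

The ring of atoms where the bonds change, five of them at the saddle point, runs C7, N8, O3, C5, C1 in this reaction: `CC(=O)[C:7]#[N+:8][O-:3].COB(OC)[C:5]#[CH:1]>>COB(OC)[c:5]1[o:3][n:8][c:7](C(C)=O)[cH:1]1`. Notes for later, read off the drawing. The left partner is `CC(=O)[C:7]#[N+:8][O-:3]`, a chain of C7, N8 and O3, with C7 triple-bonded to N8, a formal plus on N8 and a formal minus on O3. C7 carries an acetyl group: its carbonyl carbon is bonded directly to C7, and its methyl is one atom further out. The right partner is `[CH:1]#[C:5]B(OC)OC`, with C5 and C1 joined by a triple bond. C1 carries a hydrogen. C5 carries a boron atom, and that boron holds two methoxy groups through their oxygens. The product is `COB(OC)[c:5]1[cH:1][c:7](C(C)=O)[n:8][o:3]1`, an isoxazole: a five-membered ring running O3, N8, C7, C1, C5 and back to O3, neutral as drawn, with the acetyl group on C7, the boron on C5 and the hydrogen on C1.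

The step drawn here, read from left to right, is a 1,3-dipolar cycloaddition of a nitrile oxide to an alkyne.

Now the account of the bonds. Two bonds form: C7-C1 and O3-C5. No bond breaks, and every atom of both partners ends up in the product. C7-N8 drops to a double bond, and C1-C5 drops to a double bond. N8-O3 is drawn single on both sides. The orientation is worth writing down: the oxygen end of the chain joins the boron-bearing carbon, and the acetyl-bearing carbon joins the hydrogen-bearing carbon. In the product, then, C1 stands between the two substituted ring carbons, with the acetyl group on one side of it and the boron with its two methoxy groups on the other. O3 ends up bonded to C5, directly next to the carbon that holds the boron, and N8 ends up bonded to C7, next to the carbon that holds the acetyl group. The question for these notes: how far have C7-C1 and O3-C5 come at the saddle point, and where does this step stand among its like?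

Counted from the complex of the two partners, the energies are electronic, at B3LYP-D3(BJ)/def2-SVP in the gas phase; how far a bond has come is measured by the share made of its change in Wiberg bond order from end to end of the path. The barrier comes to 9.0 kcal/mol, the reaction energy to -73.9 kcal/mol. The saddle point has C7-C1 at 2.15 Å (bond order 0.26) and O3-C5 at 2.72 Å (bond order 0.11). At the saddle point the two forming bonds have come 15% of their way on the mean; its class, 118 steps computed alike, has a median of 18%, with eight of ten from 16% to 20%: this step lies at the lower edge of that span, within a point of its end. Of these steps the half with a reaction energy of -76.2 kcal/mol or under has its saddle points at a median of 17%, the other half at 19%: in this class the bonds have come less far at the saddle points of the more downhill steps; this step is of the less downhill half. Beside two other classes computed alike, from the most downhill on, each with its median reaction energy and the median of how far the bonds have come at its saddle points: this step's class, 118 steps: -76.2 kcal/mol, 18%; a [2+2] cycloaddition of a ketene with a carbonyl compound to a beta-lactone, 342 steps: -30.7 kcal/mol, 34%; a 1,3-shift of a silyl group from nitrogen to oxygen, 46 steps: +9.2 kcal/mol, 51%. On a next step of this step's class allow for 2 points to either side of the class's median: eight of ten or more of its steps lie within that; less far the more downhill that next step is.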